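Trace the step `COC(=O)[C:8]#[N+:3][N-:4]C.CC(C)[C:1]#[CH:9]>>COC(=O)[c:8]1[n:3][n:4](C)[cH:9][c:1]1C(C)C` along its path: which bonds change, how high is the barrier, and where does the transition state lie?

Two bonds have to be made, C8-C1 and N4-C9, and no bond has to be broken outright. C8-N3 and C1-C9 are drawn triple on the left and as bonds of the new ring on the right. The left reactant holds a chain of three atoms, C8, N3 and N4: N3 stands in the middle with the formal plus charge, N4 at one end with the formal minus charge and a methyl group, and C8 at the other end with the ester group. The alkyne has two carbon ends: C1 carries the isopropyl group, and C9 carries a hydrogen. Each end of the chain meets one end of the alkyne, so a ring closes, and C8, N3, N4, C9 and C1 make up its five atoms. Each of C8, C1, N4 and C9 thus gains one new ring bond, while N3 stays linked to the same two atoms, C8 and N4. As drawn, C8 is joined to C1, so the ester group and the isopropyl group stand on neighbouring ring atoms; N4 is joined to C9, so the methyl group stands next to the ring hydrogen.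

As drawn, from left to right, this step is a 1,3-dipolar cycloaddition of a nitrile imine to an alkyne.

The numbers come next, with one convention for the energies and one for the bonds. For the energies, unless something else is named, barriers are counted from the complex of the two partners and given in electronic energy, in the gas phase, at B3LYP-D3(BJ)/def2-SVP. For the bonds, by bond order is meant the Wiberg bond order in the IAO basis.

How high is the barrier? The calculation finds a 10.7 kcal/mol barrier at B3LYP-D3(BJ)/def2-SVP in the gas phase, in electronic energy, above the complex of the two partners. Beside it stands a 13.1 kcal/mol barrier at ωB97M-V/def2-TZVP//B3LYP-D3(BJ)/def2-SVP in the gas phase, in electronic energy, above the complex of the two partners. The path runs in one stage.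

Where does the transition state lie? 22% of the stretch of the path in which the bonds change lies before the transition state. And how far have the two forming bonds come at that point? At the transition state the two forming bonds stand, on average, at 16% of their change in bond order; under 40% counts as early and over 60% as late, so it is early; the per cent of the stretch measures something else, the place on the way.

Now look along the path at the pairs C8 with C1 and N4 with C9. 50% of the way along the stretch of the path in which the bonds change, the electronic energy at B3LYP-D3(BJ)/def2-SVP in the gas phase lies 3.7 kcal/mol below the complex of the two partners; C8-C1 measures 1.98 Å (bond order 0.66), N4-C9 measures 2.08 Å (0.57). C8-C1 and N4-C9 are again the bonds to read. 99% of the way along that stretch, the energy lies at -81.3 kcal/mol; C8-C1 measures 1.49 Å (bond order 1.21), N4-C9 measures 1.44 Å (1.17). The path goes on beyond the point at 99% of that stretch: the energy there is still 24.7 kcal/mol above the minimum at the product end of the path. For the step as a whole the calculation gives a reaction energy of -106.0 kcal/mol at B3LYP-D3(BJ)/def2-SVP in the gas phase, in electronic energy, between the minima at the two ends of the path.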